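`[CH3:4][OH:7].C[C:6](c1ccoc1)=[O:5]>>[CH2:4]=[O:7].C[C@@H:6](c1ccoc1)[OH:5]`

`[CH3:4][OH:7].C[C:6](c1c(F)c(F)c(F)c(F)c1F)=[O:5]>>[CH2:4]=[O:7].C[C@H:6](c1c(F)c(F)c(F)c(F)c1F)[OH:5]`

The two reactions drawn here belong to one class: read from left to right, each is an uncatalysed transfer of two hydrogens from an alcohol to a carbonyl group.

In both reactions one partner is methanol, with its carbon labelled C4 and its oxygen O7. H4 is one of the three hydrogens on C4, and H7 is the hydroxyl hydrogen on O7. The other partner in both is a methyl ketone, with its carbonyl carbon labelled C6 and its carbonyl oxygen O5. The bond changes as drawn are common to the 3-furyl member and the pentafluorophenyl member: H4-C6 and H7-O5 form, while H4-C4 and O7-H7 break. C4-O7 rises to a double bond, and C6-O5 drops to a single bond. The one group that is changed sits directly on C6, an atom that gains a bond. The 3-furyl group is a five-membered ring of four carbons and one oxygen, attached through a ring carbon that is not adjacent to the ring oxygen. The pentafluorophenyl group is a six-membered carbon ring attached through one ring carbon, with a fluorine on each of the other five. Neither group has an atom that forms or breaks a bond. Each reaction gives formaldehyde, from C4 and O7, and a secondary alcohol in which C6 carries the methyl group, the changed group, the former H4 and the hydroxyl group made of O5 and the former H7.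

Either member's barrier starts from the separated molecules; each structure is optimised at B3LYP-D3(BJ)/def2-SVP, and the harmonic frequencies are computed on it at the same level; no lower barrier is named where the two lie within 1.0 kcal/mol; every barrier below is computed at B3LYP-D3(BJ)/def2-SVP in the gas phase; the free energies are for 298.15 K, each molecule taken as an ideal gas at 1 atm; at the saddle point the two molecules move as one: of two molecules' translation and rotation only one molecule's is left, and the free energy counts that loss where the electronic energy does not. In electronic energy the barrier is 26.0 kcal/mol for the 3-furyl member and 23.5 kcal/mol for the pentafluorophenyl member; the gap is 2.5 kcal/mol, and the lower barrier is the pentafluorophenyl member's. In free energy one finds a barrier of 35.0 kcal/mol for the 3-furyl member and of 32.8 kcal/mol for the pentafluorophenyl member; the pentafluorophenyl member's is the lower by 2.2 kcal/mol. With the change of the kind of energy the 3-furyl member's barrier moves by +9.0 kcal/mol and the pentafluorophenyl member's by +9.3 kcal/mol; the pentafluorophenyl member's barrier less the 3-furyl member's makes a gap of -2.5 kcal/mol before the change and of -2.2 kcal/mol after, a move of 0.3 kcal/mol. Over 250 counted pairs, made of 226 reactions of this class, a gap moves by 0.5 kcal/mol in the median where a barrier moves by 9.8 kcal/mol (sizes alone), and by 0.9 kcal/mol or less in eight pairs of ten; where the gap is called in electronic energy, in 136 pairs, the order holds in free energy in 110, turns in none and is too close to call in 26; this pair is one of those counted. Where a further pair of the class comes in, the gap in free energy is usually found within 0.9 kcal/mol of the gap in electronic energy; a barrier by itself moves by 9.8 kcal/mol in the median, at least twice as far as a gap (0.5 kcal/mol); what is counted is what the change of the kind of energy does to a pair's gap, not the error of the harmonic treatment. Worked on this pair: a move of 0.3 kcal/mol, within the allowance of 0.9 kcal/mol; the order of the two holds, with the pentafluorophenyl member the lower in electronic energy as in free energy.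

How often such an estimate holds was counted on some computed cases of the class; for further cases it may hold less often.

Outside that comparison, on the same geometries, the more reliable ωB97M-V/def2-TZVP gives electronic barriers of 34.6 kcal/mol for the 3-furyl member and 32.2 kcal/mol for the pentafluorophenyl member.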